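Student: How high is the barrier when `CC(=O)CNC(O)CN` rearranges to `CC(O)(CN)CNC=O` in a single move, and what does the saddle point look like?

Tutor: Let us begin with how somebody reasons who has only the two drawings. The forecaster pictured the aminomethyl carbon as a fragment passed from one carbon to the other while a proton is handed across between the two oxygens. To the forecaster this looked like a cleavage and an addition fused into a single event, with a migrating carbon that would never be free.

Here is what the drawings themselves say, in the labelled form `C[C:8](CN[CH:1]([OH:2])[CH2:4]N)=[O:5]>>C[C:8](CN[CH:1]=[O:2])([OH:5])[CH2:4]N`. C4 is the methylene carbon that bears the amino group. C1 is the carbon that carries the hydroxyl group and a nitrogen, and C8 is the ketone carbon. C1-C4 breaks and C4-C8 forms. On the oxygen side, O2-H2 breaks and O5-H2 forms. The reacting atoms C1, O2, H2, O5, C8 and C4 close a ring of six atoms at the transition state.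

For the barrier, the forecaster reasoned that the nitrogen on C1 should help the cleavage, since C1 would end as an amide carbonyl carbon. It reasoned that the ketone carbon should accept the incoming carbon as O5 takes up the proton. The forecaster thought these helps would keep the cost from the extreme. Even so, it expected a costly step, because a carbon-carbon bond would have to be cut with nothing but a proton transfer in support, and the migrating carbon would have to bridge two carbons with poor overlap. For the geometry, the forecaster expected the new carbon-carbon contact to be still long at the saddle point. It expected the proton to be stretched away from O2 yet to remain closer to O2 than to O5. The forecaster judged that the change from ketone and hemiaminal to amide and tertiary alcohol should release energy, and from this it guessed a central transition state.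

Now to the calculation, geometry before energy. The optimised saddle point has C4-C8 at 2.32 Å at the transition state, against C4-C8 at 1.55 Å at the product end of the path. On that distance, the blind forecast of 2.25 Å for C4-C8 at the transition state is 0.07 Å shorter than the calculated value and counts as a hit. The proton comes next: the same structure shows O2-H2 at 1.26 Å and O5-H2 at 1.14 Å, where the starting minimum has O2-H2 at 0.97 Å at the reactant end of the path. The guess that the proton would remain closer to O2 than to O5 at the saddle point does not hold. The blind forecast of 1.10 Å for O2-H2 at the transition state is 0.16 Å shorter than the calculated value. The vibration that carries the molecule over the top is a single imaginary frequency of 1098i cm-1, and within it O2-H2 makes up 54% of the stretching of the four forming and breaking bonds in the imaginary mode, while O5-H2 makes up 42% of the stretching of the four forming and breaking bonds in the imaginary mode.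

How far has each bond come? A word on definitions: bond orders are Wiberg bond orders in the IAO basis and charges are IAO charges. For the two carbon-carbon bonds, C1-C4 stands at 58% of its change in bond order at the transition state, and C4-C8 stands at 36% of its change in bond order. For the proton, at the transition state, O2-H2 and O5-H2 are about equally far along. Over the whole set, on average the four forming and breaking bonds stand at 54% of their change in bond order at the transition state. As to where the saddle point lies, the blind forecast that the transition state would be central holds: the saddle point is central.

That leaves your question about the height. The convention is this: unless something else is named, an energy here is an electronic energy at B3LYP-D3(BJ)/def2-SVP in the gas phase, and a barrier is counted from the minimum at the reactant end of the path. The path ends with a reaction energy of -18.0 kcal/mol in electronic energy between the minima at the two ends of the path at B3LYP-D3(BJ)/def2-SVP in the gas phase. Two single-point checks on the same geometries give a barrier of 70.8 kcal/mol in electronic energy above the minimum at the reactant end of the path at M06-2X/def2-TZVP//B3LYP-D3(BJ)/def2-SVP in the gas phase and a barrier of 71.1 kcal/mol in electronic energy above the minimum at the reactant end of the path at ωB97M-V/def2-TZVP//B3LYP-D3(BJ)/def2-SVP in the gas phase. The climb itself comes out as a barrier of 62.4 kcal/mol in electronic energy above the minimum at the reactant end of the path at B3LYP-D3(BJ)/def2-SVP in the gas phase. Set against that figure, the blind forecast of 37.0 kcal/mol for the barrier in electronic energy above the minimum at the reactant end of the path at B3LYP-D3(BJ)/def2-SVP in the gas phase lies 25.4 kcal/mol under the calculated value.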